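On seeing `[c:1]1(nc(sc1)Nc1ccc(cc1)CCCC)[C:6](C)C.C([CH:7]=[CH2:8])#N>>c1[c:1](nc(Nc2ccc(cc2)CCCC)s1)[C:6]([CH2:8][CH:7]C#N)(C)C`, the forecaster thought of a polar match between the two partners. In kind, the step is an attack of a carbon radical on an alkene that bears an acceptor group. As drawn, C6 carries two methyl groups and is joined to C1 of the thiazole ring, while C8 is the unsubstituted terminal carbon of the acrylonitrile and C7 bears the cyano group. The bond C6-C8 forms, and C8-C7 becomes single, which places the new radical at C7.

The forecaster reasoned that the two alkyl groups and the arylamino-substituted thiazole ring should make C6 a nucleophilic radical. Acrylonitrile was expected to be a strongly electron-poor acceptor. Charge transfer from radical to alkene should lower the barrier. Two factors were expected to oppose this. The forecaster argued that the radical should be delocalised into the ring at C1. It reasoned that this stabilisation should be largely lost on bond formation, and that the step should be less exothermic than for a simple tertiary alkyl radical. C6 would also have to pyramidalise and build a quaternary centre. The forecaster assumed that stiffening of the soft intermolecular modes should add to the electronic barrier in free energy. It reasoned that the entropy penalty should be only partial because the reference would be partners in contact.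

For the transition state, an exothermic step was expected to place it on the early side. The forecaster reasoned that the stabilised radical and the new quaternary centre should keep it from being very early. From this the forecaster inferred a distance for the forming C6-C8 bond.

Gas-phase free energy (Grimme's treatment of low modes, 1 atm and 298 K) is meant, measured from the complex of both partners. OrbMol v2 (a neural network potential) supplied both geometries and energies.

For the height of the step, the computation gives a barrier of 13.5 kcal/mol. The blind guess of 12.5 kcal/mol for the barrier lay 1.0 kcal/mol too low. The energy balance of the step is a reaction energy that comes to -7.7 kcal/mol between the minima at either end. The start is one located arrangement of the partners, in one conformer, which need not be the lowest.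

Turning to the geometry, the alkene bond of the acrylonitrile shows C8-C7 measuring 1.33 Å at the path's reactant end, a C8-C7 distance of 1.37 Å at the saddle point and a C8-C7 distance of 1.49 Å at the path's end. The link between C6 and the ring shows C1-C6 of length 1.40 Å at the start of the path, a C1-C6 distance of 1.44 Å in the transition state and a C1-C6 distance of 1.51 Å in the path's last minimum. The new bond itself has a C6-C8 separation of 1.56 Å at the path's end and a C6-C8 distance of 2.18 Å at the saddle point. The forecast of 2.29 Å for C6-C8 proved 0.11 Å too long. The potential was fitted to ωB97M-V with def2-TZVPD.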